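Bonds to make and break in `O=[c:8]1[o:2][c:4](-c2ccc(-c3cc(F)cc(F)c3)s2)[n:3][s:7]1>>O=[C:8]=[O:2].Fc1cc(F)cc(-c2ccc([C:4]#[N+:3][S-:7])s2)c1`: C4-O2 and S7-C8 break, and no bond forms between atoms that start apart. The step drawn here, read from left to right, is a loss of carbon dioxide from a 1,3,4-oxathiazol-2-one to a nitrile sulfide.

Left side, one molecule, `O=[c:8]1[o:2][c:4](-c2ccc(-c3cc(F)cc(F)c3)s2)[n:3][s:7]1`: a five-membered ring running C8, O2, C4, N3, S7 and back to C8. C8 is the carbonyl carbon of the ring, with an exocyclic oxygen on it, and it stands between O2 and S7. C4 stands between O2 and N3 and is the one ring atom with a carbon substituent: a thiophene ring, joined through a carbon next to the thiophene sulfur. The other carbon next to that sulfur bears a phenyl ring with two fluorines, each meta to the link to the thiophene. N3 and S7 carry no substituent outside the ring.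

Right side, two molecules. `O=[C:8]=[O:2]` is carbon dioxide: C8 holds O2 and the carbonyl oxygen of the left side, each by a double bond. `Fc1cc(F)cc(-c2ccc([C:4]#[N+:3][S-:7])s2)c1` is the nitrile sulfide: C4 has two neighbours, the thiophene carbon and N3, and S7 has N3 alone. C4-N3 is drawn as a triple bond here, with a formal plus charge on N3 and a formal minus charge on S7.

By reaction energy is meant the difference between the separate, relaxed molecules of the two sides; one set of geometries, optimised at B3LYP-D3(BJ)/def2-SVP, serves both levels; the comparison is of electronic energies in the gas phase. At B3LYP-D3(BJ)/def2-SVP this step's reaction energy is 13.3 kcal/mol; at ωB97M-V/def2-TZVP it is 22.5 kcal/mol: a shift of +9.2 kcal/mol. Among the 261 steps counted for this class, the shift has its median at +7.5 kcal/mol; +6.1 kcal/mol to +9.0 kcal/mol holds eight of ten; among those counted, this step lies over that span. For a further step in this class, the class's rule gives that step's reaction energy at ωB97M-V/def2-TZVP as the one at B3LYP-D3(BJ)/def2-SVP plus 7.5 kcal/mol; 1.5 kcal/mol is the margin, as far as that span reaches from the median; the margin is on the shift between the two levels alone, not on how accurate either level is. Worked on this step, 13.3 kcal/mol plus 7.5 kcal/mol makes 20.8 kcal/mol; the value computed at ωB97M-V/def2-TZVP is 22.5 kcal/mol; the two values lie 1.7 kcal/mol apart, outside the margin.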